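You want the bonds that have to be made and broken, so start from the labelled reaction: `Cl[C:8]#[N+:5][O-:2].CO/[CH:3]=[CH:1]/C=O>>CO[C@H:3]1[O:2][N:5]=[C:8](Cl)[C@@H:1]1C=O`. The step drawn here, read from left to right, is a 1,3-dipolar cycloaddition of a nitrile oxide to an alkene.

What has to be made? Two bonds form, C8-C1 and O2-C3. What has to be broken? No bond is lost outright: C8-N5 goes from a triple bond to a double bond, and C1-C3 drops to a single bond.

Now take each molecule in turn. In `[O-:2][N+:5]#[C:8]Cl`, the atoms O2, N5 and C8 make a chain, with chlorine as the other neighbour of C8. As drawn, N5 carries a formal positive charge and O2 a formal negative charge. The other molecule, `CO/[CH:3]=[CH:1]/C=O`, has a carbon-carbon double bond between C3 and C1. C3 bears a methoxy group and a hydrogen; C1 bears an aldehyde group and a hydrogen. The methoxy and aldehyde groups stand trans across that double bond as drawn.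

Which end meets which? C8 bonds to C1, the carbon with the aldehyde group, and O2 bonds to C3, the carbon with the methoxy group. At the saddle point, the reacting atoms form a ring of five atoms, and the aldehyde's carbonyl group is s-trans to the reacting C1-C3 double bond.

The product, `CO[C@H:3]1[O:2][N:5]=[C:8](Cl)[C@@H:1]1C=O`, has a new five-membered ring of C3, O2, N5, C8 and C1. It carries no formal charges. C8 now bears chlorine and a double bond to N5, while C3 and C1 are drawn as stereocentres.

Gas phase, electronic energies, barriers from the separated molecules; the geometries come from B3LYP-D3(BJ)/def2-SVP. This step's barrier reads 4.0 kcal/mol at B3LYP-D3(BJ)/def2-SVP and 8.4 kcal/mol at ωB97M-V/def2-TZVP, a move by +4.4 kcal/mol. For that change the class's median is +4.9 kcal/mol over 1,453 steps computed alike; eight of ten lie between +3.8 kcal/mol and +5.7 kcal/mol; this step lies inside that span. The barrier at B3LYP-D3(BJ)/def2-SVP with the class's median added came within 1.1 kcal/mol of the barrier at ωB97M-V/def2-TZVP in eight of ten or more of these steps: allow for as much on a next step of the class. Held against this step: the sum, 8.9 kcal/mol, lies 0.5 kcal/mol from the barrier at ωB97M-V/def2-TZVP, 8.4 kcal/mol: inside the allowance.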